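Student: What happens to the atoms in these two rearrangements, and what does the calculation find for each of them?

Tutor: Begin with both as drawn. The first reaction is `CC(=O)[CH:7]([N+:13]#[C-:8])[CH3:9]>>CC(=O)[CH:7]1[C:8]([CH3:9])=[N:13]1`, and the second reaction is `C[c:2]1[o:4][cH:10][n:11][cH:6]1>>C[CH:2]=[C:6]=[N:11][CH:10]=[O:4]`. Each arrow has a single molecule on its left and a single molecule on its right, and the same atoms stand on both sides.

Take the first reaction. The molecule that goes in, `CC(=O)[CH:7]([N+:13]#[C-:8])[CH3:9]`, is an open chain built around the carbon C7. C7 carries four things: one hydrogen, an acetyl group, the methyl group C9, and an isocyano group attached through its nitrogen N13. The isocyano group ends in the carbon C8, which is drawn with a formal negative charge and has N13 for its single neighbour. N13 bears the formal positive charge, and a triple bond is drawn between the two. Three bonds between named atoms are made or unmade. C7-C9 breaks, and the methyl group leaves the carbon that held it. C9-C8 forms, and the same methyl group now stands on the carbon at the end of the isocyano group. C7-C8 forms also, and with N13 already joined to both C7 and C8, a ring of three atoms stands in the product `CC(=O)[CH:7]1[C:8]([CH3:9])=[N:13]1`. In that ring the link between nitrogen and carbon, drawn triple at the start, is drawn double. The formal charges are gone, C8 bears the methyl group, and C7 keeps its hydrogen and its acetyl group. The acetyl group itself is drawn the same on both sides. At the saddle point three of the four named atoms form a ring, and a bond that changes lies outside it.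

All barriers here stand at ωB97M-V/def2-TZVP on geometries from B3LYP-D3(BJ)/def2-SVP in the gas phase; each barrier is counted from the minimum at the reactant end of the path. Zero-point and thermal terms come from a frequency calculation at B3LYP-D3(BJ)/def2-SVP, at 298.15 K. For the first reaction, in kcal/mol: 83.7 in electronic energy, 81.7 with zero-point energy, 81.4 as an enthalpy, 82.8 as a free energy (harmonic, 1 atm), 82.2 as a free energy (low modes after Grimme, 1 M).

Now the second reaction. What goes in, `C[c:2]1[o:4][cH:10][n:11][cH:6]1`, is an oxazole, a ring of five atoms. Going round it one meets C2, O4, C10, N11 and C6, and C6 is joined back to C2. C2 bears a methyl group, C6 bears the hydrogen H6, and C10, which stands between O4 and N11, bears a hydrogen of its own. C6-H6 breaks and C2-H6 forms, and the hydrogen passes from one ring carbon to its neighbour, the one with the methyl group. C2-O4 breaks, and the ring is opened. The product `C[CH:2]=[C:6]=[N:11][CH:10]=[O:4]` is a chain. In it C2 holds the methyl group, the former H6 and a double bond to C6. C6 has no hydrogen left and is drawn with double bonds on both sides, one to C2 and one to N11. N11 carries C10, which with its hydrogen and its doubly bonded O4 is a formyl group. At the saddle point the reacting atoms form a ring of six atoms, namely C2, O4, C10, N11, C6 and H6.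

The second reaction's barrier in kcal/mol: electronic energy 83.7; with zero-point energy 78.3; enthalpy 79.2; free energy (harmonic, 1 atm) 77.1; free energy (low modes after Grimme, 1 M) 77.2. A move of the standard state from 1 atm to 1 M changes neither free-energy barrier: one species goes in and one saddle point comes out in each reaction. The low modes' treatment after Grimme moves the first reaction's barrier by -0.6 and the second's by +0.1 kcal/mol in the last step, apart from the standard state.

Now lay the drawings next to each other. In both, something leaves one carbon and ends on another carbon. In the isocyanide it is a methyl group, in the oxazole a hydrogen atom. One reaction starts from a chain and ends in a ring, the other starts from a ring and ends in a chain. Both molecules hold one nitrogen and one oxygen. The oxygen of the isocyanide belongs to an acetyl group that takes no part, whereas the oxygen of the oxazole is among the atoms whose bonds change. Formal charges are drawn in the isocyanide and nowhere in the oxazole. The two differ in many ways.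

On the atoms whose bonds change, one or more of the bonds that form or break in the second reaction end at a hydrogen atom, in the first reaction none does; both start from one molecule and end as one. One reaction moves a methyl group and the other a hydrogen atom, and in the calculation zero-point energy shifts the second reaction's barrier by -5.4 and the first reaction's by -2.0 kcal/mol; 3.4 kcal/mol lies between the two steps, and the lower one is the second reaction's. Counting the bonds to hydrogen off the drawings gives seven for the isocyanide and five for the oxazole, and above 2,500 cm-1 the first reaction has seven modes in the reactant and seven at the saddle point, the second five and four; in both the first count equals the number of bonds to hydrogen atoms. C6-H6 breaks and C2-H6 forms in the oxazole, while every bond to hydrogen of the isocyanide is drawn unchanged; of the two zero-point steps the modes above 2,500 cm-1 give +0.2 in the first reaction and -5.1 kcal/mol in the second, 5.3 kcal/mol apart, the lower in the second reaction; all other modes together give -2.2 in the first and -0.3 kcal/mol in the second. As in 79 of 100 pairs of this kind, the reaction with a hydrogen among the atoms whose bonds form or break has the lower zero-point step. The modes above 2,500 cm-1 are the stretches of the bonds to hydrogen; in the second reaction the hydrogen whose bond breaks has no such stretch at the saddle point, and that stretch's zero-point energy comes off the barrier. For the isocyanide with its migrating methyl group, -2.0 kcal/mol is the first reaction's zero-point step; the 665 reactions from one molecule with no hydrogen among the atoms whose bonds form or break, whose changing bonds close a ring of three, have a median of -1.8, with the first tenth at -2.6 and the last at -1.0 kcal/mol: it lies between the two tenths. In the oxazole, where a hydrogen passes from one ring carbon to its neighbour, -5.4 kcal/mol is the second reaction's zero-point step; the 830 reactions from one molecule, where a hydrogen goes from carbon to carbon, have a median of -3.7, with the first tenth at -5.2 and the last at -2.7 kcal/mol: it lies below the first. Putting the ring-forming isocyanide beside the ring-opening oxazole, in electronic energy the two barriers lie within 1.0 kcal/mol of each other; in free energy (low modes after Grimme, 1 M) the first reaction's is the higher by 5.0 kcal/mol.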